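`CC(C)O[C:9]1=[CH:6][C@H:7](C)[S:1](=O)(=O)[CH2:8]1>>CC(C)O[C:9](/[CH:6]=[CH:7]/C)=[CH2:8].O=[S:1]=O`

`C[C@H:7]1[CH:6]=[C:9](C2CCC2)[CH2:8][S:1]1(=O)=O>>C/[CH:7]=[CH:6]/[C:9](C1CCC1)=[CH2:8].O=[S:1]=O`

The two reactions shown share their class: either one, taken from left to right as drawn, is a cheletropic loss of sulfur dioxide from a 3-sulfolene to a diene.

The single change between the two structures is the group on C9: an isopropoxy group, bonded through its oxygen, in the isopropoxy member, and a cyclobutyl ring, bonded through one of its ring carbons, in the cyclobutyl member. The left-hand side of each reaction holds one molecule, a five-membered ring of S1, C7, C6, C9 and C8, with two oxygens on S1, a methyl group on C7 and a double bond between C6 and C9. The right-hand side holds two molecules: sulfur dioxide, which carries S1 away from the ring, and an open-chain diene built on the carbons C7, C6, C9 and C8. For both members, C7-S1 and C8-S1 break, and the ring is gone. C7-C6 rises to a double bond, C9-C8 rises to a double bond, and C6-C9 drops to a single bond. On each side the changed group stands on C9, an atom of two of these changing carbon-carbon bonds. C9 is next to C8, which gives up its bond to S1, and two atoms away from C7, which gives up the other.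

The structures of reactants and products were optimised once, at B3LYP-D3(BJ)/def2-SVP, and their harmonic frequencies come from that level too; the level B3LYP-D3(BJ)/def2-SVP and the gas phase are common to the four reaction energies; reaction energies are ranked with their signs, the more negative being the lower, and not ranked at 1.0 kcal/mol or less apart; for both members the reaction energy is taken between the separate, relaxed molecules of the two sides, right-hand side less left-hand side; in the free energies the temperature is 298.15 K and each molecule is an ideal gas at 1 atm; one molecule ends as two in both reactions: translation and rotation are gained at the cost of vibration, a gain of entropy that the free energy counts and the electronic energy does not. In electronic energy the reaction energy of the isopropoxy member is 7.7 kcal/mol and that of the cyclobutyl member 10.0 kcal/mol; the difference comes to 2.3 kcal/mol, and the lower value belongs to the isopropoxy member. The isopropoxy member's reaction energy in free energy amounts to -9.2 kcal/mol, the cyclobutyl member's to -6.4 kcal/mol: the isopropoxy member is lower in reaction energy by 2.8 kcal/mol. The difference, the cyclobutyl member's reaction energy less the isopropoxy member's, is what a formal exchange would cost or give: the cyclobutyl member's reaction forwards together with the isopropoxy member's backwards. From electronic energy to free energy, -16.9 kcal/mol is the shift of the isopropoxy member's reaction energy and -16.4 kcal/mol that of the cyclobutyl member's; the difference reads +2.3 kcal/mol in electronic energy and +2.8 kcal/mol in free energy and so changes by 0.5 kcal/mol. For this class the count runs over 365 pairs, which draw on 285 reactions: this change of the kind of energy shifts a reaction energy by 16.4 kcal/mol and the difference within a pair by 0.4 kcal/mol, median sizes; in eight pairs out of ten the difference changes by at most 0.8 kcal/mol; 269 pairs can be ranked in electronic energy, and in free energy the ranking is unchanged in 248, reversed in none and lost, as too close, in 21; this pair is part of that count. If the pair is a new one of this class, the difference in free energy can be put equal to the one in electronic energy, a rule that is off by 0.8 kcal/mol or less eight times out of ten; the ranking is kept in 248 of 269 ranked pairs; one reaction energy alone shifts by 16.4 kcal/mol in the median, at least double the 0.4 kcal/mol of a difference; agreement between the two settings is counted; the accuracy of the harmonic treatment is a separate matter. In this pair the difference changes by 0.5 kcal/mol, within the rule's 0.8 kcal/mol; and the isopropoxy member keeps the lower reaction energy from electronic energy to free energy.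

How often such an estimate holds was counted on some computed cases of the class; for further cases it may hold less often.

With the geometries unchanged, a better level, ωB97M-V/def2-TZVP, gives electronic reaction energies of +17.0 kcal/mol for the isopropoxy member and +18.8 kcal/mol for the cyclobutyl member. In free energy that makes +2.4 kcal/mol for the cyclobutyl member, which is uphill, not downhill.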